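Which groups sit on or next to the reacting atoms? The reaction as drawn is `O=c1o[cH:7][c:8](C(F)(F)F)[cH:5][cH:2]1.CS[C:6]#[CH:3]>>CS[C:6]1=[CH:3][C@H:2]2C(=O)O[C@@H:7]1[C:8](C(F)(F)F)=[CH:5]2`. The step drawn here, read from left to right, is a Diels-Alder reaction of a 2-pyrone with an alkyne.

What does the pyrone bring? In `O=c1[cH:2][cH:5][c:8](C(F)(F)F)[cH:7]o1` a six-membered ring holds five carbons and one oxygen, and the carbon beside that oxygen carries the carbonyl group. The reacting ends of this ring are C2 and C7. C2 bears one hydrogen and is bonded to the carbonyl carbon; C7 bears one hydrogen and is bonded to the ring oxygen. The trifluoromethyl group stands on C8, the neighbour of C7, and C5, the neighbour of C2, bears one hydrogen.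

What does the alkyne bring? In `[CH:3]#[C:6]SC` the reacting atoms are the two carbons of the triple bond. C6 bears the methylthio group, attached through sulfur, and C3 bears one hydrogen.

Which end meets which? As drawn, two bonds form: C2-C3 and C7-C6. The carbon with the methylthio group joins the carbon beside the ring oxygen, and the carbon with the hydrogen joins the carbon beside the carbonyl carbon.

What becomes of the remaining bonds? C5-C8 rises to a double bond. C2-C5 drops to a single bond, and so does C8-C7. C3-C6, the triple bond of the alkyne, becomes a double bond.

What is new in the product, `CS[C:6]1=[CH:3][C@@H:2]2[CH:5]=[C:8](C(F)(F)F)[C@H:7]1OC2=O`? A new six-membered ring of carbon atoms closes, and the molecule is bicyclic. C2 and C7 are now bridgeheads, each bearing one hydrogen, and the ester link of the pyrone spans them as one bridge.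

Barriers from the separated molecules, in electronic energy, in the gas phase, on geometries optimised at B3LYP-D3(BJ)/def2-SVP. 15.8 kcal/mol at B3LYP-D3(BJ)/def2-SVP, 20.3 kcal/mol at ωB97M-V/def2-TZVP: this step's barrier moves by +4.5 kcal/mol between the two. Among the 163 steps of its class computed alike the median move is +4.7 kcal/mol; between +4.0 kcal/mol and +7.1 kcal/mol lie eight of ten: this step lies inside that span. A next step of this class computed alike: its barrier at B3LYP-D3(BJ)/def2-SVP plus the class's median, give or take 2.4 kcal/mol, is what to expect at ωB97M-V/def2-TZVP: it held in eight of ten or more of these steps. On this step itself 15.8 kcal/mol with the median added gives 20.5 kcal/mol, 0.2 kcal/mol from the 20.3 kcal/mol at ωB97M-V/def2-TZVP: within that allowance; taken as it is, the barrier at B3LYP-D3(BJ)/def2-SVP misses that at ωB97M-V/def2-TZVP by 4.5 kcal/mol; this step is one of the 163 steps counted.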